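`[Au+:2]<-1(<-[C:1](#[C:5]1c1cc(ccc1[NH2:3])-c1[nH]nc(-c2ccc(cc2)OC)c1)C)<-[C:4]1N(C(=C(C)N1C)C)C`

The organic partner is an aniline whose ring carries a methyl-capped alkyne ortho to the amino group N3, and gold Au2 holds that alkyne side-on through C1 and C5: `[Au+:2]<-1(<-[C:1](#[C:5]1c1cc(ccc1[NH2:3])-c1[nH]nc(-c2ccc(cc2)OC)c1)C)<-[C:4]1N(C(=C(C)N1C)C)C>>[Au:2]([C:5]1c2c(ccc(-c3[nH]nc(-c4ccc(OC)cc4)c3)c2)[NH2+:3][C:1]=1C)<-[C:4]1N(C)C(=C(C)N1C)C`. Para to N3, the ring also bears a pyrazole, which in turn carries a methoxyphenyl group. Both energies and geometries are those of OrbMol v2, a neural network potential. The ligands of Au2 at the start include a tetramethyl imidazolylidene carbene. By the drawing, C1-N3 forms, and Au2-C1 breaks. The drawn end form has gold on C5, a methyl group on C1, and an ammonium nitrogen N3 in the new ring. The step is the closure of a five-membered ring by a neighbouring heteroatom on a gold-bound alkyne. The complex is a cation with one charge, treated without a counterion.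

The forecaster had the structures, the type of step, the method and a remark on the start, and no number. The forecaster pictured gold sitting side-on on the alkyne, with the strongly donating carbene opposite softening the cation a little, yet still pulling enough charge from the triple bond to leave C1 electrophilic. The forecaster took C1 as the distal carbon, carrying only its methyl group, and reasoned that the free aniline nitrogen N3, ortho on the ring, could reach it in an endo closure. Most of the barrier was put down to the alkyne bending toward the nitrogen and the nitrogen's lone pair twisting out of conjugation with the ring, while the pyrazole and methoxyaryl groups were judged too remote to do much beyond spreading charge. As the ring closed, gold was pictured slipping toward a firm sigma bond at C5 and letting go of C1, and a moderately exothermic attack on an activated alkyne suggested a fairly early saddle. The end form gained a carbon-nitrogen sigma bond and a strong gold-vinyl bond for the price of a pi bond, but it also held its positive charge on an unsupported ammonium nitrogen and lost the nitrogen's conjugation, leaving the step only moderately downhill.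

Now the calculation. OrbMol v2 aims to copy ωB97M-V/def2-TZVPD, and a small network taught at that level on like steps corrected the electronic energies. The electronic energies hold no zero-point energy. Energies are gas-phase electronic energy, measured from the first minimum. The step climbs a 16.0 kcal/mol barrier. A single initial conformer underlies the barrier. The guess for the barrier, 13.0 kcal/mol, turned out 3.0 kcal/mol too low. Counted from the start, the final form is 4.3 kcal/mol lower. That leaves a barrier that comes to 20.3 kcal/mol for the way back. On the end minus the start the forecaster gave -7.0 kcal/mol, which is 2.7 kcal/mol too low.

Next, the geometry around the ring closure. At the transition state C1-N3 is 2.32 Å, at the end 1.52 Å. The forecast of 2.02 Å for C1-N3 at the transition state was 0.30 Å too short. At the saddle point Au2-C1 stands at 2.69 Å; it is 2.27 Å at the start and 3.05 Å at the end. On Au2-C1 in the transition state the forecaster said 2.60 Å, which is 0.09 Å too short. Au2-C5 measures 2.09 Å in the transition state, against 2.24 Å at the start and 2.05 Å at the end. The angle Au2-C5-C1 reads 104° at the saddle point, against 76° at the start and 127° at the end. C5-C1 goes from 1.23 Å through 1.26 Å in the transition structure to 1.33 Å. At the saddle point the angle C4-Au2-C5 is 176°, at the end 179°.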